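Which bonds have to be made here, which have to be broken, and between which labelled atoms? Start from the drawing: `[cH:4]1[cH:11][n:7][n:6][cH:5][n:3]1.CC(=O)OC[CH:1]=[C:10](C)C>>CC(=O)OC[C@H:1]1[C@H:5]2[N:6]=[N:7][C@H:11]([CH:4]=[N:3]2)[C:10]1(C)C`. As drawn, from left to right, this step is a Diels-Alder reaction of an azine with an alkene.

On the left you have two molecules. The azine `[cH:4]1[cH:11][n:7][n:6][cH:5][n:3]1` is a six-membered ring of three carbons and three nitrogens, running C4, C11, N7, N6, C5, N3 and back to C4. The alkene `CC(=O)OC[CH:1]=[C:10](C)C` is an acetate ester, and C1 and C10 are the two carbons of its double bond. What must be made? Two bonds form: C11-C10 and C5-C1. What must be broken? No pair of atoms loses its bond outright. C10-C1 drops to a single bond. Inside the azine, C11-N7, N6-C5, C4-C11 and C5-N3 each drop to a single bond, while N7-N6 and C4-N3 each rise to a double bond.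

What sits at the reacting atoms? C11 and C5 each carry one hydrogen. C1 carries one hydrogen and a methylene group, whose oxygen bears the acetyl group. C10 carries two methyl groups and no hydrogen.

On the right you have one molecule, `CC(=O)OC[C@H:1]1[C@@H:5]2[N:3]=[CH:4][C@@H:11]([N:7]=[N:6]2)[C:10]1(C)C`. You can read it as a cage: C5 and C11 are its bridgeheads, and three bridges of two atoms each link them. N6 and N7 form one bridge, N3 and C4 another, C1 and C10 the remaining one. The product is drawn with a set configuration at C1, C5 and C11.

A reaction energy is the difference between the separate, relaxed molecules of the two sides; the energies are electronic, in the gas phase; one set of geometries, optimised at B3LYP-D3(BJ)/def2-SVP, serves both levels. At B3LYP/def2-SVP this step's reaction energy is -0.9 kcal/mol; at B3LYP-D3(BJ)/def2-SVP it is -12.7 kcal/mol, a shift of -11.8 kcal/mol. In this class, with 586 steps counted, the shift has a median of -10.4 kcal/mol, eight of ten from -12.3 kcal/mol to -8.6 kcal/mol; among those counted, this step lies inside that span. As to a further step of the class, the reaction energy at B3LYP-D3(BJ)/def2-SVP is estimated as the one at B3LYP/def2-SVP less 10.4 kcal/mol, give or take 1.9 kcal/mol, as far as that span reaches from the median; the margin is on the shift between the two levels alone, not on how accurate either level is. On this step: -0.9 kcal/mol less 10.4 kcal/mol gives -11.3 kcal/mol; at B3LYP-D3(BJ)/def2-SVP the calculation gives -12.7 kcal/mol; the difference, 1.4 kcal/mol, is inside the margin.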